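`[CH2:7]=[S+:6][O-:8].O=C(C(F)(F)F)[C:2]1=[CH:4]CCC1`

C7-C2 and O8-C4 are the bonds to be made in `[CH2:7]=[S+:6][O-:8].O=C(C(F)(F)F)[C:2]1=[CH:4]CCC1>>O=C(C(F)(F)F)[C@@:2]12CCC[C@@H:4]1[O:8][S:6][CH2:7]2`. The step drawn here, read from left to right, is a 1,3-dipolar cycloaddition of a sulfine (a thiocarbonyl oxide) to an alkene. The ring that holds the reacting double bond sits under the dipole's middle atom, and the group on that ring's reacting carbon points away from that atom.

What stands on the left? One molecule is the sulfine `[CH2:7]=[S+:6][O-:8]`. Its methylene carbon, C7, is doubly bonded to S6, which carries a formal positive charge and holds O8, which carries a formal negative charge. The other molecule is `O=C([C:2]1=[CH:4]CCC1)C(F)(F)F`, a five-membered carbon ring with one double bond, C2-C4. C2 bears a carbonyl group whose carbon carries a trifluoromethyl group, and C4 bears one hydrogen.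

What stands on the right? The product is `O=C(C(F)(F)F)[C@@:2]12CCC[C@@H:4]1[O:8][S:6][CH2:7]2`, a bicyclic molecule with no formal charges. Its new ring has five atoms, C2, C7, S6, O8 and C4, and shares the C2-C4 bond with the carbon ring.

Which bonds are gone? The drawing shows no pair of bonded atoms coming apart. C7-S6 drops to a single bond, and C2-C4 drops to a single bond.

What surrounds the reacting atoms in the product? C2 is bonded to four carbons: C7, C4, the carbonyl carbon and a ring methylene. C4 is bonded to O8, C2, a ring methylene and its hydrogen. C7 is a methylene between C2 and S6. C2 and C4 are both drawn as stereocentres.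

The geometries come from B3LYP-D3(BJ)/def2-SVP and stay the same at both levels; each reaction energy is taken between the separate, relaxed molecules of the two sides; the comparison is of electronic energies in the gas phase. For this step the calculation gives a reaction energy of -42.6 kcal/mol at B3LYP-D3(BJ)/def2-SVP and of -23.3 kcal/mol at B3LYP-D3(BJ)/def2-TZVP; that is a shift of +19.3 kcal/mol. Within the class, over 512 counted steps, the shift has its median at +18.3 kcal/mol; +17.3 kcal/mol to +19.8 kcal/mol holds eight of ten; not among those counted, this step lies inside that span. For a further step in this class, its reaction energy at B3LYP-D3(BJ)/def2-SVP plus 18.3 kcal/mol stands for the one at B3LYP-D3(BJ)/def2-TZVP, give or take 1.5 kcal/mol, as far as that span reaches from the median; such a margin covers the move from one level to the other and says nothing of the error left at the second. On this step: -42.6 kcal/mol plus 18.3 kcal/mol gives -24.3 kcal/mol; the calculation at B3LYP-D3(BJ)/def2-TZVP has -23.3 kcal/mol, a gap of 1.0 kcal/mol, inside the margin. This step's reaction energy is better taken from ωB97M-V/def2-TZVP, which on the same geometries gives -33.9 kcal/mol.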